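You have a cyanate group on a methylene carbon, an alkene next to that carbon, and a five-membered ring with two oxygen atoms on the alkene's other end: `C1COC(/[CH:3]=[CH:9]/[CH2:1][O:8][C:6]#[N:7])O1>>C1COC([C@@H:3]([N:7]=[C:6]=[O:8])[CH:9]=[CH2:1])O1`. The step drawn here, read from left to right, is a [3,3]-sigmatropic rearrangement of an allylic cyanate or thiocyanate to an isocyanate or isothiocyanate.

What does the reactant hold, atom by atom? C1 is the methylene carbon, with two hydrogens, and it is bonded to O8 and to C9. O8 carries C6, and C6 is joined to N7 by a triple bond. The cyano group therefore hangs on oxygen. C9 and C3 make up the alkene, drawn trans, each with one hydrogen. C3 bears the ring carbon that stands between the two ring oxygens, and that carbon carries one hydrogen. The rest of the ring is two methylene carbons.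

Which bonds change? The six reacting atoms run in a chain: N7, C6, O8, C1, C9, C3. The two ends of that chain are the atoms that join, so the new bond N7-C3 forms. In the middle of the chain, O8-C1 breaks. At the saddle point these reacting atoms form a ring of six atoms. What of the four bonds between? C9-C3 drops to a single bond, C1-C9 rises to a double bond, C6-O8 rises to a double bond, and the N7-C6 triple bond becomes a double bond.

What is new in the product, `[CH2:1]=[CH:9][C@H:3]([N:7]=[C:6]=[O:8])C1OCCO1`? C3 now bears the nitrogen of an isocyanate group and a vinyl group that ends in C1, beside its hydrogen and the ring carbon. C3 is a stereocentre as drawn. The five-membered ring is the same on both sides.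

Electronic energies in the gas phase, barriers from the reactant at its lowest located minimum; both levels on geometries from B3LYP-D3(BJ)/def2-SVP. -1.9 kcal/mol: by so much this step's barrier moves from B3LYP/def2-SVP, 16.1 kcal/mol, to B3LYP-D3(BJ)/def2-SVP, 14.2 kcal/mol. Its class, 165 steps computed alike, has a median of -1.8 kcal/mol for that change, with eight of ten from -2.7 kcal/mol to -0.8 kcal/mol: this step lies inside that span. In eight of ten or more of these steps the class's median, added to the barrier at B3LYP/def2-SVP, gave the barrier at B3LYP-D3(BJ)/def2-SVP to within 1.0 kcal/mol: on a next step of the class computed alike allow for that much. For this step too the sum came within the allowance: 14.3 kcal/mol, 0.1 kcal/mol from its barrier at B3LYP-D3(BJ)/def2-SVP; without the median added the miss is 1.9 kcal/mol; this step is one of the 165 steps counted.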